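Take the bonds in `COC(=O)[C:9]1=[C:4](c2cccc(Cl)c2)[C@H:5]2O[C@@H:3]1[CH:2]=[CH:7]2>>COC(=O)[c:9]1[c:4](-c2cccc(Cl)c2)[cH:5]o[cH:3]1.[CH:7]#[CH:2]`: C5-C7 and C3-C2 break, no new link between two separate atoms is made, and the rest is a change of bond order around the ring. Now look at the starting material on its own terms, `COC(=O)[C:9]1=[C:4](c2cccc(Cl)c2)[C@@H:5]2[CH:7]=[CH:2][C@H:3]1O2`. It is a bicycle: six carbons in a ring, C3, C2, C7, C5, C4 and C9, with an oxygen bridging C3 and C5. That oxygen divides the six-membered ring into two five-membered rings. One of them holds C2 and C7, joined by a double bond that carries only hydrogens. The other holds C4 and C9, joined by the substituted double bond: C9 bears the methyl ester, and C4 bears a phenyl ring with chlorine in the meta position. C3 and C5 are the bridgeheads, each with one hydrogen and each bonded to the oxygen.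

Now do the bookkeeping the way you do it for any fragmentation. With C5-C7 and C3-C2 gone, C2 and C7 leave as a two-carbon unit, and C2-C7 rises to a triple bond, which gives the acetylene `C#C`. The other five-membered ring keeps all five of its atoms. In it, C5-C4 and C9-C3 rise to double bonds and C4-C9 drops to a single bond. That ring is now the furan `COC(=O)[c:9]1[cH:3]o[cH:5][c:4]1-c1cccc(Cl)c1`, with the ester and the aryl group on neighbouring carbons, C9 and C4. One molecule becomes two. Read in reverse, the drawing is acetylene adding across C3 and C5 of the furan, so the forward direction undoes that addition.

Energies are electronic, at B3LYP-D3(BJ)/def2-SVP; the barrier is counted from the minimum at the reactant end of the path; each number in a solvent rests on single points at the gas-phase geometries and is set against the gas phase; 0.5 kcal/mol or less counts as about the same. For the split into furan and acetylene, the calculation gives a barrier of 37.7 kcal/mol in the gas phase. In acetonitrile the conductor-like model raises the barrier by 0.1 kcal/mol and SMD raises it by 1.2 kcal/mol: the first counts as about the same as in the gas phase. In toluene the conductor-like model leaves the barrier unchanged to the tenth of a kcal/mol and SMD raises it by 1.5 kcal/mol: the first counts as about the same as in the gas phase. The oxygen stays bonded to C3 and C5 at both ends of the reaction. In the conductor-like model the barrier comes out about the same in acetonitrile and in toluene: 0.1 kcal/mol apart. By charge is meant the IAO charge. The labelled atoms are the six ring carbons, C3 and C5 at the bridgeheads, C4 and C9 of the substituted double bond, and C2 and C7 of the unsubstituted one; at them C5-C7 and C3-C2 break, C5-C4 and C9-C3 rise to double bonds, C4-C9 drops to a single bond and C2-C7 rises to a triple bond. Signs aside, the labelled atoms bear about as much charge at the transition state as at the reactant end of the path. Of every 100 steps computed alike whose labelled atoms bear about as much charge, signs aside, at the transition state, acetonitrile in the conductor-like model lowers the barrier in 48, leaves it about the same in 35 and raises it in 17: this step is one of the 35 with about the same barrier; in SMD acetonitrile raises this step's barrier.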